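`O=c1o[cH:8][cH:9][cH:3][c:1]1C(F)(F)F.FC(F)[C:2]#[CH:7]`

Notes for later: one reaction, eight partners. The position that varies is the group on C2 of the alkyne, and the groups tried there are difluoromethyl, methoxy, 2-pyridyl, 2-furyl, dimethoxyboryl, trifluoromethyl, methylthio and 2-thienyl. Everything else stays put. The other end of the triple bond, C7, carries a hydrogen in every member, and the ring partner is the same molecule throughout, `O=c1occcc1C(F)(F)F`. That is a six-membered ring holding one ring oxygen with a carbonyl carbon next to it, and a trifluoromethyl group on the carbon at the far side of the carbonyl.

The difluoromethyl member, with labels on the reacting atoms: `O=c1o[cH:8][cH:9][cH:3][c:1]1C(F)(F)F.FC(F)[C:2]#[CH:7]>>O=C1O[C@H:8]2[CH:9]=[CH:3][C@:1]1(C(F)(F)F)[CH:7]=[C:2]2C(F)F`. Reading the labels off, C1 is the ring carbon holding the trifluoromethyl group, C8 is the ring carbon bonded to the ring oxygen, and C9 and C3 lie between them. Two bonds form, C1-C7 and C8-C2. Nothing leaves in this step. C3-C9 rises to a double bond, while C1-C3 and C9-C8 each drop to a single bond. C7-C2 is a triple bond in the alkyne and a double bond in the product. The product has three bridges between C1 and C8: C3 and C9; C7 and C2; the carbonyl carbon and the ring oxygen. C1 now holds four carbon neighbours, and C8 holds the ring oxygen, C9, C2 and a hydrogen. The varied group sits directly on a reacting atom, and it stays on C2, next to C8, in the product. For comparison, the methoxy member's product is `COC1=C[C@]2(C(F)(F)F)C=C[C@H]1OC2=O`.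

Sorting by the atom bonded to C2 gives four groups. There is a carbon bearing fluorine in `C#CC(F)F` and `C#CC(F)(F)F`. There is oxygen or sulfur, each carrying a methyl, in `C#COC` and `C#CSC`. There is boron with two methoxy groups in `C#CB(OC)OC`. And there is a ring carbon next to a ring heteroatom in `C#Cc1ccccn1`, `C#Cc1ccco1` and `C#Cc1cccs1`, the heteroatom being nitrogen, oxygen and sulfur in that order.

Questions to keep in view. How high is the barrier for each member? How far have the bonds come at the top of the climb, and how evenly? Which other quantity changes from member to member along with the barrier: the reaction energy, or one of the two forming distances?

Energies now, with the convention for all of them: barriers are counted from the separated molecules; unless something else is named they are given in electronic energy, in the gas phase, at ωB97M-V/def2-TZVP//B3LYP-D3(BJ)/def2-SVP. Taking the members in pairs, the barrier in electronic energy above the separated molecules at ωB97M-V/def2-TZVP//B3LYP-D3(BJ)/def2-SVP in the gas phase for the difluoromethyl member, 19.7 kcal/mol, is lower than that for the methoxy member, 20.8 kcal/mol. In the next pair, the barrier in electronic energy above the separated molecules at ωB97M-V/def2-TZVP//B3LYP-D3(BJ)/def2-SVP in the gas phase for the 2-furyl member, 20.8 kcal/mol, is higher than that for the 2-pyridyl member, 19.2 kcal/mol. Boron on C2 against fluorine on the neighbouring carbon: the barrier in electronic energy above the separated molecules at ωB97M-V/def2-TZVP//B3LYP-D3(BJ)/def2-SVP in the gas phase for the dimethoxyboryl member, 19.1 kcal/mol, and that for the trifluoromethyl member, 18.9 kcal/mol, are about the same. The last pair holds the two members with sulfur in the group on C2, and there the barrier in electronic energy above the separated molecules at ωB97M-V/def2-TZVP//B3LYP-D3(BJ)/def2-SVP in the gas phase for the methylthio member, 19.8 kcal/mol, is lower than that for the 2-thienyl member, 23.1 kcal/mol. The eight barriers span a range of 4.2 kcal/mol between the lowest and the highest value of the barrier in electronic energy above the separated molecules at ωB97M-V/def2-TZVP//B3LYP-D3(BJ)/def2-SVP in the gas phase in the series.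

Where do these structures stand on the path? For the bonds, by bond order is meant the Wiberg bond order in the IAO basis, at B3LYP-D3(BJ)/def2-SVP. The transition state is early in all eight members. With boron on C2, on average the two forming bonds stand at 37% of their change in bond order at the transition state of the dimethoxyboryl member. With oxygen on C2, on average the two forming bonds stand at 32% of their change in bond order at the transition state of the methoxy member.

How evenly do the two forming bonds change? With fluorine on the carbon next to C2, the optimised structures have a synchronicity of 0.95 at the transition state of the difluoromethyl member and a synchronicity of 0.95 at the transition state of the trifluoromethyl member. With oxygen or sulfur on C2, they have a synchronicity of 0.88 at the transition state of the methoxy member and a synchronicity of 0.99 at the transition state of the methylthio member. With boron on C2 there is a synchronicity of 0.93 at the transition state of the dimethoxyboryl member. With a ring on C2 there are a synchronicity of 0.93 at the transition state of the 2-pyridyl member, a synchronicity of 0.99 at the transition state of the 2-furyl member and a synchronicity of 0.93 at the transition state of the 2-thienyl member. Bond by bond, at the transition state of the methylthio member, C8-C2 and C1-C7 are about equally far along, and C8-C2 and C1-C7 are about equally far along at the transition state of the 2-furyl member. Among the members with fluorine, at the transition state of the difluoromethyl member, C8-C2 and C1-C7 are about equally far along, and C8-C2 and C1-C7 are about equally far along at the transition state of the trifluoromethyl member.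

Now the two sides of the reaction, member by member. In rising order of the reaction energy in electronic energy between the separate, relaxed molecules of the two sides at ωB97M-V/def2-TZVP//B3LYP-D3(BJ)/def2-SVP in the gas phase: the methoxy member, -50.8 kcal/mol; the trifluoromethyl member, -45.9 kcal/mol; the difluoromethyl member, -44.7 kcal/mol, and the 2-pyridyl member, -44.2 kcal/mol, about the same; the methylthio member, -42.7 kcal/mol, and the 2-furyl member, -42.1 kcal/mol, about the same; the 2-thienyl member, -40.2 kcal/mol; the dimethoxyboryl member, -36.5 kcal/mol. Does the reaction energy go along with the barrier here?

Among the eight members, in nine of the fifteen pairs that differ in both, the lower barrier in electronic energy above the separated molecules at ωB97M-V/def2-TZVP//B3LYP-D3(BJ)/def2-SVP in the gas phase goes with the lower reaction energy between the separate, relaxed molecules of the two sides, in the other six with the higher: the two do not go one way together.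

Next come the distances at the transition state, starting from the bond between C7 and C1. In rising order of the length of C1-C7 at the transition state: the dimethoxyboryl member, 2.13 Å; the 2-thienyl member, 2.17 Å; the 2-furyl member, 2.23 Å, and the methylthio member, 2.24 Å, about the same; the 2-pyridyl member, 2.28 Å, and the difluoromethyl member, 2.28 Å, and the trifluoromethyl member, 2.28 Å, about the same; the methoxy member, 2.37 Å. And the C1-C7 distance, does it go along with the barrier?

Among the eight members, in nine of the fifteen pairs that differ in both, the lower barrier in electronic energy above the separated molecules at ωB97M-V/def2-TZVP//B3LYP-D3(BJ)/def2-SVP in the gas phase goes with the longer C1-C7 distance at the transition state, in the other six with the shorter: the two do not go one way together.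

Then C8-C2, in the same four groups as above. With fluorine on the carbon next to C2, the structures have C8-C2 measuring 2.18 Å at the transition state of the difluoromethyl member and C8-C2 measuring 2.18 Å at the transition state of the trifluoromethyl member. With oxygen or sulfur on C2, they have C8-C2 measuring 2.13 Å at the transition state of the methoxy member and C8-C2 measuring 2.22 Å at the transition state of the methylthio member. With boron on C2 there is C8-C2 measuring 2.24 Å at the transition state of the dimethoxyboryl member. With a ring on C2 there are C8-C2 measuring 2.16 Å at the transition state of the 2-pyridyl member, C8-C2 measuring 2.22 Å at the transition state of the 2-furyl member and C8-C2 measuring 2.26 Å at the transition state of the 2-thienyl member. Does the C8-C2 distance go along with the barrier?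

Among the eight members, in nine of the twelve pairs that differ in both, the lower barrier in electronic energy above the separated molecules at ωB97M-V/def2-TZVP//B3LYP-D3(BJ)/def2-SVP in the gas phase goes with the shorter C8-C2 distance at the transition state, in the other three with the longer; in three further pairs the barrier differs though that distance does not.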